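The methylpyridine `Cc1ccc[n:4]c1` has a ring of six atoms with a methyl group on one carbon. N4 is bonded to two ring carbons and carries no substituent, and one ring carbon stands between N4 and the carbon that bears the methyl group. In the peracid `C[C:2](=[O:8])[O:9][OH:7]`, O7 carries H7 and is joined through O9 to C2, and C2 also bears the doubly bonded O8 and a methyl group. The step as drawn is `Cc1ccc[n:4]c1.C[C:2](=[O:8])[O:9][OH:7]>>Cc1ccc[n+:4]([O-:7])c1.C[C:2]([OH:8])=[O:9]`. The step drawn here, read from left to right, is an oxidation of a pyridine at nitrogen to its N-oxide by a peracid. N4-O7 and H7-O8 form, while O7-H7 and O7-O9 break. Read from the drawing, C2-O8 drops to a single bond and O9-C2 rises to a double bond.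

From these structures one would expect N4 to attack O7 as the nucleophile while the weak O7-O9 bond lengthens. The forecaster pictured O8 close to H7 in a cyclic arrangement, so that H7 could migrate to O8 and give the acid directly. The lighter proton motion should lag and complete on the downhill side, so H7-O8 would change only once N4-O7 had moved. The forecaster concluded that the path would run in two stages within one barrier. The forecaster reasoned that a strongly exothermic step should keep the transition state from lying late, and it judged that the transition state would be central. The moderate nucleophilicity of the nitrogen should then set the height of the barrier above the complex.

For the calculation, the level is B3LYP-D3(BJ)/def2-SVP in the gas phase and the energies are given in electronic energy, unless something else is named; a barrier is counted from the complex of the two partners. The bond orders are of Wiberg's kind, in the IAO basis. Consider N4, O7 and H7: at 3% of the stretch of the path in which the bonds change the electronic energy at B3LYP-D3(BJ)/def2-SVP in the gas phase is 17.7 kcal/mol above the complex of the two partners, with N4-O7 at 2.14 Å (bond order 0.13), H7-O8 at 1.75 Å (0.10), O7-H7 at 0.99 Å (0.74), O7-O9 at 1.54 Å (0.84). Where does the transition state lie? The transition state lies at 44% of the stretch of the path in which the bonds change. The climb to this transition state comes out as a barrier of 31.1 kcal/mol in electronic energy above the complex of the two partners at ωB97M-V/def2-TZVP//B3LYP-D3(BJ)/def2-SVP in the gas phase. The path's own profile has a barrier of 25.6 kcal/mol in electronic energy above the complex of the two partners at B3LYP-D3(BJ)/def2-SVP in the gas phase. The blind forecast of 17.0 kcal/mol for the barrier in electronic energy above the complex of the two partners at B3LYP-D3(BJ)/def2-SVP in the gas phase came out 8.6 kcal/mol too low. As for its position, the blind forecast that the transition state would be central does not hold: the four forming and breaking bonds have made 29% of their change in bond order at the transition state, on average: by that measure (under 40% early, over 60% late) it is early; where it lies on the way, in per cent of the stretch, is another measure. At H7, at the transition state, O7-H7 is less advanced than H7-O8. Do the bonds change together or one after the other? The blind forecast that N4-O7 would change before H7-O8 along the path holds: along the path H7-O8 lags behind N4-O7. Along the path O7-O9 changes before H7-O8. Concerning the shape of the path, the blind forecast that the path would run in two stages does not hold: the path runs in one stage. Turning to N4-O7 and O7-O9, at 44% of the stretch of the path in which the bonds change the electronic energy at B3LYP-D3(BJ)/def2-SVP in the gas phase is 25.6 kcal/mol above the complex of the two partners, with N4-O7 at 1.82 Å (bond order 0.49), H7-O8 at 1.60 Å (0.17), O7-H7 at 1.01 Å (0.69), O7-O9 at 1.89 Å (0.45). At 44% of that stretch the path is not yet at its end: the energy there lies 55.3 kcal/mol above the minimum at the product end of the path. The calculation gives a reaction energy of -29.7 kcal/mol in electronic energy between the minima at the two ends of the path at B3LYP-D3(BJ)/def2-SVP in the gas phase.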